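`[CH:5]#[N+:8][NH-:6].COC[C:2](C(=O)OC)=[CH2:3]`

What has to be made and broken around C5-C3 and N6-C2 in `[CH:5]#[N+:8][NH-:6].COC[C:2](C(=O)OC)=[CH2:3]>>COC[C@:2]1(C(=O)OC)[NH:6][N:8]=[CH:5][CH2:3]1`?

As drawn, from left to right, this step is a 1,3-dipolar cycloaddition of a nitrile imine to an alkene.

Which molecules meet? The nitrile imine `[CH:5]#[N+:8][NH-:6]` is a chain of three heavy atoms. C5 carries one hydrogen and a triple bond to N8, N8 carries the positive formal charge, and N6 carries one hydrogen and the negative formal charge. The alkene `[CH2:3]=[C:2](COC)C(=O)OC` has a terminal methylene carbon, C3, double-bonded to C2, and C2 carries a methoxymethyl group and a methyl ester group.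

Which bonds are new? C5-C3 forms between the carbon end of the nitrile imine and the methylene end of the alkene. N6-C2 forms between the nitrogen end and the substituted alkene carbon.

Which bonds are lost? The drawing has no pair of atoms that comes apart. C3-C2 drops to a single bond, and C5-N8, triple in the nitrile imine, is a double bond in the product.

What does the product look like? `COC[C@@:2]1(C(=O)OC)[CH2:3][CH:5]=[N:8][NH:6]1` is an uncharged five-membered ring, running C2, N6, N8, C5, C3 and back to C2. C3 is now a ring methylene between C5 and C2, and C2 is drawn as a stereocentre bearing the methoxymethyl group, the ester group, N6 and C3.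

Reaction energies are differences between the separate, relaxed molecules of the two sides; both levels are run on one set of geometries, from B3LYP-D3(BJ)/def2-SVP; electronic energies in the gas phase are used throughout. For this step the calculation gives a reaction energy of -56.4 kcal/mol at B3LYP/def2-SVP and of -63.0 kcal/mol at B3LYP-D3(BJ)/def2-SVP: the reaction energy shifts by -6.6 kcal/mol. Among the 323 steps counted for this class, shifts run from -9.2 kcal/mol to -5.6 kcal/mol in eight cases of ten, with a median of -7.1 kcal/mol; among those counted, this step lies inside that span. For a further step in this class, its reaction energy at B3LYP/def2-SVP less 7.1 kcal/mol stands for the one at B3LYP-D3(BJ)/def2-SVP, allowing 2.1 kcal/mol, that span's farthest reach from its median; the margin is on the shift between the two levels alone, not on how accurate either level is. For this step the rule yields -56.4 kcal/mol less 7.1 kcal/mol, that is -63.5 kcal/mol, against -63.0 kcal/mol at B3LYP-D3(BJ)/def2-SVP; the difference, 0.5 kcal/mol, is inside the margin.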